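Start with what sits on the reacting atoms. In `CC[CH:5]=[C:4]=O`, C5 carries an ethyl group and one hydrogen and is double-bonded to C4, the ketene carbon. In `COC(C)=[C:6]=[O:2]`, C6 is the ketene carbon and O2 is its oxygen; the other neighbour of C6 is a carbon bearing a methyl group and a methoxy group. The right-hand side is one molecule, `CC[C@@H:5]1[C:4](=O)[O:2]/[C:6]1=C(\C)OC`. As drawn, from left to right, this step is a [2+2] cycloaddition of two ketenes to a 4-alkylidene beta-lactone (the diketene type). The product has a four-membered ring of three carbons and one oxygen. C5-C6 is a new bond, joining the ethyl-bearing carbon of one ketene to the ketene carbon of the other. C4-O2 is a new bond as well, and it closes the ring through the oxygen of the methoxy-bearing ketene. C5-C4 drops to a single bond. C6-O2 drops to a single bond. In the product, C5 has four different neighbours: hydrogen, the ethyl group, C4 and C6, and the drawing gives it a defined configuration. C4 has a doubly bonded oxygen outside the ring. The carbon with the methyl and methoxy groups also stands outside the ring, double-bonded to C6, and the drawing fixes the geometry of that alkene.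

One set of geometries, optimised at B3LYP-D3(BJ)/def2-SVP, serves both levels; by reaction energy is meant the difference between the separate, relaxed molecules of the two sides; the comparison is of electronic energies in the gas phase. At B3LYP-D3(BJ)/def2-SVP this step's reaction energy is -41.4 kcal/mol; at B3LYP-D3(BJ)/def2-TZVP it is -34.3 kcal/mol; that is a shift of +7.1 kcal/mol. Among the 134 steps counted for this class, the same change of level shifts the reaction energy by +6.4 kcal/mol in the median, by +5.9 kcal/mol to +7.2 kcal/mol in eight of ten; this step, one of those counted, lies inside that span. As to a further step of the class, add 6.4 kcal/mol to the value at B3LYP-D3(BJ)/def2-SVP, and the result estimates its reaction energy at B3LYP-D3(BJ)/def2-TZVP, give or take 0.8 kcal/mol, that span's farthest reach from its median; the margin tells how well the one level can stand in for the other in this class, not how accurate either is. For this step the rule yields -41.4 kcal/mol plus 6.4 kcal/mol, that is -35.0 kcal/mol; the value computed at B3LYP-D3(BJ)/def2-TZVP is -34.3 kcal/mol; 0.7 kcal/mol apart, inside the margin. On the same geometries the more reliable ωB97M-V/def2-TZVP gives this step a reaction energy of -41.7 kcal/mol.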